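`COC(=O)[C@H]1[C@H](N(C)C)[C@H:7]2[CH:9]=[N:8][C@@H:1]1[N:6]=[N:3]2`

Let us start with what has to go: the bonds that break are C7-N3 and N6-C1, in the step we write on the board as `COC(=O)[C@H]1[C@H](N(C)C)[C@H:7]2[CH:9]=[N:8][C@@H:1]1[N:6]=[N:3]2>>COC(=O)[C@H]1[C@H](N(C)C)[CH:7]=[CH:9][N:8]=[CH:1]1.[N:3]#[N:6]`. The step drawn here, read from left to right, is a retro-Diels-Alder loss of dinitrogen from the bicyclic adduct of an azine and an alkene.

Let us read the left side slowly. C7 and C1 are the two bridgeheads of the bicyclic reactant, and three bridges of two atoms each run between them. One bridge is N3 and N6, joined by a double bond, with N3 on C7 and N6 on C1. A second is C9 and N8, also joined by a double bond, with C9 on C7 and N8 on C1. The third is a pair of saturated carbons: the one next to C7 carries the dimethylamino group, and the one next to C1 carries the ester group. Any two of the bridges, with the bridgeheads, close a ring of six atoms.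

Now the right side. N3 and N6 leave as dinitrogen, `[N:3]#[N:6]`, with N3-N6 drawn as a triple bond. What stays behind is `COC(=O)[C@@H]1[CH:1]=[N:8][CH:9]=[CH:7][C@H]1N(C)C`, a ring that still carries the dimethylamino group and the ester group. In that ring C7-C9 rises to a double bond, C1-N8 rises to a double bond, and N8-C9 drops to a single bond.

What the drawing leaves open is how the two breaking bonds share the work and how high the pass stands. Two conventions go on the board with those questions. We fix the first: unless something else is named, an energy here is an electronic energy at B3LYP-D3(BJ)/def2-SVP in the gas phase, and a barrier is counted from the minimum at the reactant end of the path. Likewise, bond orders are Wiberg bond orders in the IAO basis.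

Where does the transition state lie? The transition state comes at 26% of the stretch of the path in which the bonds change. In the calculation, with our eyes on C7-N3 and N6-C1, at 25% of the stretch of the path in which the bonds change the electronic energy at B3LYP-D3(BJ)/def2-SVP in the gas phase is 7.4 kcal/mol above the minimum at the reactant end of the path, with C7-N3 at 1.84 Å (bond order 0.58), N6-C1 at 1.78 Å (0.61).

How high is the pass? The calculation finds a barrier in electronic energy above the minimum at the reactant end of the path at B3LYP-D3(BJ)/def2-SVP in the gas phase that comes to 7.4 kcal/mol. Beside it stands a barrier in electronic energy above the minimum at the reactant end of the path at ωB97M-V/def2-TZVP//B3LYP-D3(BJ)/def2-SVP in the gas phase that comes to 10.9 kcal/mol.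

How far have the bond changes come at the transition state? Judged by how far the bond changes have come at the transition state, 38% on average (under 40% early, over 60% late), the transition state is early; the per cent of the stretch says where it lies on the way, which is another measure.

Do C7-N3 and N6-C1 change together or one after the other? Along the path C7-N3 and N6-C1 change together. Along the path the bonds change in one stage.

Our eyes stay on C7-N3 and N6-C1, and the computed path has it that at 48% of the stretch of the path in which the bonds change the electronic energy at B3LYP-D3(BJ)/def2-SVP in the gas phase is 0.5 kcal/mol above the minimum at the reactant end of the path, with C7-N3 at 2.09 Å (bond order 0.27), N6-C1 at 2.01 Å (0.30). At 48% of that stretch the path is not yet at its end: the energy there lies 32.7 kcal/mol above the minimum at the product end of the path. The step as a whole comes with a reaction energy in electronic energy between the minima at the two ends of the path at B3LYP-D3(BJ)/def2-SVP in the gas phase that comes to -32.2 kcal/mol.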